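What does it cost this aryl radical to bond to its own allyl group? Here is the step, with the reacting atoms labelled: `c1cccc2ccc(CCC(c3c(O[C@@H]4O[C@@H]([C@H]([C@H](O)[C@H]4O)O)CO)cc([c:6]c3OC[CH:8]=[CH2:9])F)=O)cc21>>c1([c:6]2c(c(c(O[C@@H]3O[C@H](CO)[C@@H](O)[C@H](O)[C@H]3O)c1)C(=O)CCc1cc3ccccc3cc1)OC[CH:8][CH2:9]2)F`. This is a six-membered ring closure by an aryl radical on an allyl group.

Read the left side with me. C6 is the ring carbon with no hydrogen and no substituent, and that is your radical centre. One neighbour of C6 carries the fluorine; the other carries the oxygen of the allyl group. Walk along that chain: oxygen, a methylene, then C8, then the terminal C9, with C8 and C9 joined by a double bond. What changes on the right? One bond forms, C9-C6. C9-C8 becomes a single bond, and in the product C8 is the carbon with the unpaired electron. The ketone chain and the sugar sit on other ring carbons.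

So you have two questions. How long is the forming bond at the top of the climb, and how far has the double bond stretched there? Take the double bond in the reactant: the computation gives C9-C8 measuring 1.32 Å at the path's start. Against that, you find C9-C6 of length 2.35 Å at the transition state, beside a C9-C8 distance of 1.34 Å at the saddle point. And the new ring? It holds C9-C6 measuring 1.51 Å at the product end of the path, with a C9-C8 distance of 1.48 Å at the path's end.

How high is the climb? OrbMol v2 (a neural network potential) gave structures and energies. For the energies, the measure is gas-phase electronic energy, from the reactant-side minimum. This step has a barrier of 3.5 kcal/mol. And where does the step finish? You read a reaction energy of -45.6 kcal/mol, between the path's two minima. A single starting conformer stands behind the barrier. The potential stands in for ωB97M-V with def2-TZVPD.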